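The question is which bonds change between the labelled atoms of `C[N:2]1[C:5](=[O:6])[C:8](=O)[CH:3]=[C:1]1C=O>>C/[N:2]=[C:1](\C=O)[CH:3]=[C:8]=O.[C-:5]#[O+:6]`, and where the barrier of this step stands in its class. A methyl group sits on N2 and a formyl group on C1, while C5 carries the carbonyl oxygen O6 and its neighbour C8 carries a carbonyl oxygen of its own. With C3, which bears one hydrogen, these atoms make up a ring of five: N2, C5, C8, C3 and C1. As drawn, from left to right, this step is a loss of carbon monoxide from a pyrrole-2,3-dione to an imidoylketene. Two bonds break, N2-C5 and C5-C8, and both belong to C5. The ring opens at C5, which leaves with O6 as `[C-:5]#[O+:6]`, drawn with a formal negative charge on C5 and a formal positive charge on O6. C5-O6 rises from a double to a triple bond. What remains of the ring is the open chain `C/[N:2]=[C:1](\C=O)[CH:3]=[C:8]=O`. In this chain N2-C1 rises to a double bond, C3-C1 drops to a single bond and C8-C3 rises to a double bond. C8, doubly bonded to C3 and to its oxygen, is the ketene carbon, and N2, doubly bonded to C1, is the imine nitrogen. No structure was relaxed in a solvent model: each such model acts on the gas-phase geometries as they are; all barriers rest on electronic energies from B3LYP-D3(BJ)/def2-SVP; as its zero a barrier has the reactant at its lowest located minimum. This step has a barrier of 45.4 kcal/mol in the gas phase and one of 49.7 kcal/mol in a conductor-like polarizable continuum model of acetonitrile: the change of medium shifts the barrier by +4.3 kcal/mol. With 245 steps of this class counted, the barrier shifts by a median of +5.1 kcal/mol, in eight of ten steps by +4.0 kcal/mol to +6.0 kcal/mol; this step, itself counted, lies within that span. If a further step of this class is in question, the barrier in the conductor-like model of acetonitrile is estimated as the one in the gas phase plus 5.1 kcal/mol, the margin being 1.1 kcal/mol (so far does the span reach from its median); the margin takes up the spread of the shift: how near a continuum model comes to a real solvent is another matter. On the present step 45.4 kcal/mol plus 5.1 kcal/mol comes out at 50.5 kcal/mol; the calculation in the conductor-like model of acetonitrile gives 49.7 kcal/mol, so that 0.8 kcal/mol lies between the two, inside the margin; with nothing added the gap would be 4.3 kcal/mol.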